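`C[C:8]([CH:7]=[CH2:3])=[CH2:4].c1cncc(C[CH:5]=[O:9])c1`

The question is what the group on C8 does to the barrier when a substituted diene adds across the carbonyl of the aldehyde `O=CCc1cccnc1`. As drawn, `C[C:8]([CH:7]=[CH2:3])=[CH2:4].c1cncc(C[CH:5]=[O:9])c1>>C[C:8]1=[CH:7][CH2:3][O:9][C@@H:5](Cc2cccnc2)[CH2:4]1` puts a methyl group on C8. C8 is bonded to C4 and to C7, and C7 is bonded to C3, so C3 and C4 are the two ends of the diene. In the aldehyde, C5 carries O9 by a double bond and also bears the pyridylmethyl arm.

In every member C4-C5 forms and C3-O9 closes the ring, and the reacting atoms form a ring of six atoms at the transition state. C5-O9 drops to a single bond, C4-C8 drops to a single bond, C7-C3 drops to a single bond and C8-C7 rises to a double bond.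

The group on C8 is what differs. The other dienes are `[CH2:3]=[CH:7][C:8](=[CH2:4])C(F)(F)F` with trifluoromethyl, `[CH2:3]=[CH:7][C:8](=[CH2:4])C=O` with formyl, `[CH2:3]=[CH:7][C:8](=[CH2:4])F` with fluoro and `[CH2:3]=[CH:7][C:8](=[CH2:4])Cl` with chloro. In the methyl, trifluoromethyl and formyl members a carbon of the group is bonded to C8; in the fluoro and chloro members the halogen itself is. In all five the group stands on the atom next to C4, and C7 lies between C8 and C3.

The forecaster reasoned that the aldehyde carbon would be the electrophilic end and that the diene would supply the electrons. It reasoned that the barrier would fall as the group on C8 pushed density into the diene and rise as it pulled density out. The forecaster expected that the methyl group would give the lowest barrier as a mild donor. The chloro group should come second, with weak donation from its lone pairs and moderate withdrawal. The forecaster judged that the fluoro group would come third, with its strong withdrawal costing slightly more reactivity than chlorine would. The trifluoromethyl group should raise the barrier clearly as a pure inductive acceptor. The forecaster expected that the formyl group would give the highest barrier because it would delocalize the diene's electrons into its own carbonyl.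

For the energies from here on, the level is ωB97M-V/def2-TZVP//B3LYP-D3(BJ)/def2-SVP in the gas phase, the energies are given in electronic energy and a barrier is counted from the separated molecules, unless something else is named. Each member's transition state is the exo one; the endo paths are not compared here. On the order of the five barriers, the blind forecast that the barriers would rise in the order the methyl member, the chloro member, the fluoro member, the trifluoromethyl member and the formyl member stays open: the calculation does not settle it: in rising order of the barrier in electronic energy above the separated molecules at ωB97M-V/def2-TZVP//B3LYP-D3(BJ)/def2-SVP in the gas phase: the fluoro member, 22.9 kcal/mol, and the chloro member, 23.1 kcal/mol, and the formyl member, 23.2 kcal/mol, and the methyl member, 23.6 kcal/mol, and the trifluoromethyl member, 23.7 kcal/mol, about the same. The series has a range of 0.8 kcal/mol between the lowest and the highest value of the barrier in electronic energy above the separated molecules at ωB97M-V/def2-TZVP//B3LYP-D3(BJ)/def2-SVP in the gas phase in the series. Its counterpart is a range of 0.4 kcal/mol between the lowest and the highest value of the barrier in electronic energy above the separated molecules at B3LYP-D3(BJ)/def2-SVP in the gas phase in the series.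

Which other quantity moves from member to member? Take the reaction energy. Among the groups attached through carbon, the calculation has a reaction energy of -29.6 kcal/mol in electronic energy between the separate, relaxed molecules of the two sides at ωB97M-V/def2-TZVP//B3LYP-D3(BJ)/def2-SVP in the gas phase for the methyl member. That set of three also holds a reaction energy of -32.0 kcal/mol in electronic energy between the separate, relaxed molecules of the two sides at ωB97M-V/def2-TZVP//B3LYP-D3(BJ)/def2-SVP in the gas phase for the trifluoromethyl member and a reaction energy of -32.9 kcal/mol in electronic energy between the separate, relaxed molecules of the two sides at ωB97M-V/def2-TZVP//B3LYP-D3(BJ)/def2-SVP in the gas phase for the formyl member. The halogens bring a reaction energy of -28.9 kcal/mol in electronic energy between the separate, relaxed molecules of the two sides at ωB97M-V/def2-TZVP//B3LYP-D3(BJ)/def2-SVP in the gas phase for the fluoro member and a reaction energy of -30.0 kcal/mol in electronic energy between the separate, relaxed molecules of the two sides at ωB97M-V/def2-TZVP//B3LYP-D3(BJ)/def2-SVP in the gas phase for the chloro member.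

Now the two forming bonds. By bond order is meant the Wiberg bond order in the IAO basis, at B3LYP-D3(BJ)/def2-SVP. The transition state is central in all five members. How evenly do the bonds change? The groups attached through carbon stand at a synchronicity of 0.79 at the transition state of the methyl member, a synchronicity of 0.88 at the transition state of the trifluoromethyl member and a synchronicity of 0.86 at the transition state of the formyl member. The halogens stand at a synchronicity of 0.80 at the transition state of the fluoro member and a synchronicity of 0.81 at the transition state of the chloro member.

Bond by bond, C4-C5 is further along than C3-O9 at the transition state of the methyl member. In numbers, C4-C5 has covered 49% of the way to its product bond order at the transition state of the methyl member, and C3-O9 has covered 32% of the way to its product bond order. At the transition state of the fluoro member, C4-C5 is further along than C3-O9, and at the transition state of the chloro member, C4-C5 is further along than C3-O9. C4-C5 has covered 46% of the way to its product bond order at the transition state of the trifluoromethyl member, and C3-O9 has covered 36% of the way to its product bond order. C4-C5 has covered 46% of the way to its product bond order at the transition state of the formyl member, and C3-O9 has covered 34% of the way to its product bond order.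

The carbon-oxygen contact gives one more measure: the optimised structures have a C3-O9 distance of 2.11 Å at the transition state of the methyl member and a C3-O9 distance of 2.04 Å at the transition state of the trifluoromethyl member. The remaining values are a C3-O9 distance of 2.07 Å at the transition state of the formyl member, a C3-O9 distance of 2.08 Å at the transition state of the fluoro member and a C3-O9 distance of 2.08 Å at the transition state of the chloro member.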